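`CC(=O)OC[C@:1]1(c2ccccc2)[CH2:5][C:8](=O)[O:6]1`

I start with what hangs on the reacting atoms. On C1 there is a phenyl ring and a methylene group carrying an acetate ester, and on C5 there are two hydrogens and nothing else, as the drawing of the step has it: `CC(=O)OC[C@:1]1(c2ccccc2)[CH2:5][C:8](=O)[O:6]1>>CC(=O)OC[C:1](c1ccccc1)=[CH2:5].O=[C:8]=[O:6]`. As drawn, from left to right, this step is a loss of carbon dioxide from a beta-lactone ([2+2] cycloreversion to an alkene).

Now the account, atom by atom. The starting material `CC(=O)OC[C@:1]1(c2ccccc2)[CH2:5][C:8](=O)[O:6]1` is built round a four-membered ring of C1, C5, C8 and O6. C1 is the ring carbon joined to O6. It has four neighbours, none of them a hydrogen: O6, C5, the phenyl ring and the side-chain methylene. It is also the one stereocentre drawn in the molecule. C5 is the ring methylene between C1 and C8. C8 is the carbonyl carbon of the ring, double-bonded to its oxygen outside the ring and single-bonded to O6 and C5. It bears no substituent beyond these. O6 is the ring oxygen, joined to C1 on one side and C8 on the other.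

Two ring bonds break, C5-C8 and C1-O6, and they lie opposite each other in the ring. The other two ring bonds stay and change their order: C5-C1 rises to a double bond, and O6-C8 rises to a double bond. The ring is cut into two fragments of two ring atoms each.

One fragment is `O=[C:8]=[O:6]`, carbon dioxide, made up of C8, O6 and the carbonyl oxygen. Everything else ends up in the alkene `[CH2:5]=[C:1](COC(C)=O)c1ccccc1`. There C1 carries the phenyl ring and the methylene with the acetate ester, and C5 is the methylene end with its two hydrogens. The phenyl ring stands directly on the carbon of the double bond, and the acetate oxygen is one methylene away from that carbon. The stereo mark on C1 is gone in the drawing of the alkene.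

The acetate ester and the phenyl ring are drawn the same on both sides. No hydrogen changes place, and no other reagent appears: one molecule goes in, two come out. The drawing alone leaves open how far each breaking bond has come when the path reaches its saddle point.

Counted from the minimum at the reactant end of the path, the energies are electronic, at B3LYP-D3(BJ)/def2-SVP in the gas phase; how far a bond has come is measured by the share made of its change in Wiberg bond order from end to end of the path. 33.5 kcal/mol is the barrier, -13.5 kcal/mol the reaction energy. The saddle point in numbers: C5-C8 1.73 Å (bond order 0.63) and C1-O6 2.24 Å (bond order 0.15). At the saddle point the two breaking bonds have come 58% of their way on the mean; its class, 142 steps computed alike, has a median of 59%, with eight of ten from 57% to 60%: this step lies at the lower edge of that span, within a point of its end. Of these steps the half with a reaction energy of -14.7 kcal/mol or under has its saddle points at a median of 59%, the other half at 59%: within a point of each other: in this class the two halves do not part; this step is of the less downhill half. Three classes, computed alike and ordered by their median reaction energies, each with that median and, behind it, the median of how far the bonds have come at its saddle points: 273 steps of the kind a 1,3-dipolar cycloaddition of a nitrile imine to an alkene: -56.0 kcal/mol, 23%; this step's own class, 142 steps: -14.7 kcal/mol, 59%; 46 steps of the kind a 1,3-shift of a silyl group from nitrogen to oxygen: +9.2 kcal/mol, 51%. Of every 100 steps of this step's class 0 have the bond in C5-C8's place further along at the saddle point, 98 the one in C1-O6's place, and in 2 the two are level or no call can be made; in this step C1-O6 is the further along. A next step of this step's class has 2 points to allow for around the class's median: eight of ten or more of its steps keep within that.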